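The bonds to be made and broken can all be read from the reaction as drawn: `COC(=O)[c:2]1c(=O)o[cH:3][cH:4][cH:5]1.COC(=O)O[CH:9]=[CH2:8]>>COC(=O)O[C@H:9]1[C@H:3]2OC(=O)[C@:2](C(=O)OC)([CH:5]=[CH:4]2)[CH2:8]1`. As drawn, from left to right, this step is a Diels-Alder reaction of a 2-pyrone with an alkene.

Two bonds have to be made, C2-C8 and C3-C9, and no bond breaks outright. The other four changes are changes of bond order. The pyrone is a six-membered ring of five carbons and one oxygen. C2, C5, C4 and C3 stand in a row, the ring oxygen sits on C3, and the ring carbonyl carbon links that oxygen to C2, so the ring is a lactone. The stretch from C2 to C3 is the diene, with double bonds C2-C5 and C4-C3 and the single bond C5-C4 between them. Its two ends differ. C2 carries a methyl ester and the ring carbonyl and has no hydrogen, while C3 carries one hydrogen and the ring oxygen. C5 and C4 carry one hydrogen each. The alkene is vinyl methyl carbonate, with the double bond C8-C9. C8 is a methylene end, and C9 carries one hydrogen and the oxygen of the carbonate group. As drawn, the new bonds join the ester-bearing end of the diene to the methylene end of the alkene, and the two oxygen-bearing carbons to each other. C2-C5 drops to a single bond, C4-C3 drops to a single bond and C8-C9 drops to a single bond, while C5-C4 rises to a double bond. The product is a bridged bicycle with a new six-membered carbon ring, in which C2 and C3 are the bridgeheads, the lactone forms one bridge, and C2 now bears four carbons.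

B3LYP-D3(BJ)/def2-SVP, gas phase, for energies, geometries and harmonic frequencies alike; in this class two molecules meet at the saddle point, and both barriers count from the separated molecules. Zero-point energy is what a molecule's vibrations keep at absolute zero; a barrier takes in its change from starting point to saddle point. The barrier goes from 16.9 kcal/mol in electronic energy to 18.4 kcal/mol with zero-point energy: by +1.5 kcal/mol. 34 reactions of the class are counted: their median correction is +1.5 kcal/mol, and four of five run from +1.3 kcal/mol to +1.7 kcal/mol. Adding 1.5 kcal/mol to the electronic barrier of each of these reactions gave the one with zero-point energy to within 0.2 kcal/mol in at least four cases in five: the margin to keep. Here: 16.9 kcal/mol plus 1.5 kcal/mol makes 18.4 kcal/mol, against 18.4 kcal/mol computed: 0.0 kcal/mol apart, inside the margin.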